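`C[C@@H:1](C1CCCC1)[C:6](=O)[CH:5]=[N+:7]=[N-:8]`

At first sight of the diazo ketone the forecaster reasoned that dinitrogen would leave C5 and that C1 would migrate from C6 to C5 in a single motion. The reactant `C[C@H:1]([C:6](=O)[CH:5]=[N+:7]=[N-:8])C1CCCC1` has a carbonyl carbon, C6, joined to two neighbours: the diazo carbon C5, which carries N7 and the terminal N8, and the ring-bearing carbon C1, which also holds a methyl group and a hydrogen. The step drawn here, read from left to right, is a Wolff rearrangement. The products are the ketene `C[C@H:1]([CH:5]=[C:6]=O)C1CCCC1` and dinitrogen `[N:7]#[N:8]`. Comparing the two sides: C1-C5 forms, C1-C6 breaks and C5-N7 breaks, while C6-C5 rises to a double bond, N7-N8 rises to a triple bond and the oxygen stays on C6. C1 ends on the carbon that carried the diazo group, and C6 keeps only C5 and the oxygen as neighbours.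

The forecaster argued that C1 should migrate well because partial positive character would build on it in a bridged transition state. The methyl and cyclopentyl substituents on C1 should stabilise that character. The forecaster expected the loss of dinitrogen to dominate the transition state. The C5-N7 bond should already be long, and the migration should have started and should remain incomplete. The C1-C6 bond was expected to be stretched only modestly beyond a normal single bond. C1 should stand above the C5-C6 edge, still at a long distance from C5. The forecaster concluded that the transition state would be central overall, since the substantial stretching of the leaving-group bond should carry it there. The forecaster inferred the barrier from the heating that such a thermal step would need.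

The transition state in the calculation has a single imaginary frequency of 314i cm-1, and the path has a single stage. The bond that C1 leaves begins the path with C1-C6 at 1.53 Å at the reactant end of the path, and the transition state has C1-C6 at 1.61 Å at the transition state. The forecast of 1.62 Å for C1-C6 is 0.01 Å longer than the calculated value and counts as a hit. The bond that C1 makes ends the path with C1-C5 at 1.52 Å at the product end of the path, and the transition state has C1-C5 at 2.24 Å at the transition state. The forecast of 2.20 Å for C1-C5 is 0.04 Å shorter than the calculated value and counts as a hit. The bond to the leaving dinitrogen comes next: the path opens with C5-N7 at 1.31 Å at the reactant end of the path and the transition state has C5-N7 at 2.09 Å at the transition state.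

For the question of how far each bond has come, the bond orders are of Wiberg's kind, in the IAO basis and the charges are IAO charges, at B3LYP-D3(BJ)/def2-SVP. The three bonds at the transition state carry a bond order of 0.17 for C1-C5 at the transition state, a bond order of 0.77 for C1-C6 and a bond order of 0.27 for C5-N7. The remaining two bonds show a bond order of 1.41 for C6-C5 and a bond order of 2.89 for N7-N8. C5-N7 has covered 80% of the way to its product bond order, while C1-C5 has covered 17% of the way to its product bond order. C1-C6 has covered 19% of the way to its product bond order, and the three forming and breaking bonds have made 39% of their change in bond order on average. As to the look of the transition state, the blind forecast that the transition state would be central does not hold: this is an early transition state. Of the stretching of the three forming and breaking bonds in the imaginary mode, C5-N7 makes up 79%. Along the path C5-N7 changes before C1-C5, and along the path C5-N7 changes before C1-C6. N7, the atom that departs with N8, carries 0.26 e on N7 at the reactant end of the path and 0.03 e on N7 at the transition state. C5, the carbon it leaves, carries -0.30 e on C5 at the reactant end of the path and -0.25 e on C5 at the transition state. C1, the migrating carbon, carries -0.12 e on C1 at the reactant end of the path and -0.08 e on C1 at the transition state.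

The height of the step is the last question. The level is ωB97M-V/def2-TZVP//B3LYP-D3(BJ)/def2-SVP in the gas phase and the energies are given in electronic energy, unless something else is named; a barrier is counted from the reactant at its lowest located minimum. Between the two sides stands a reaction energy of -32.4 kcal/mol in electronic energy between the separate, relaxed molecules of the two sides at ωB97M-V/def2-TZVP//B3LYP-D3(BJ)/def2-SVP in the gas phase. The climb to the transition state comes out as a barrier of 33.7 kcal/mol in electronic energy above the reactant at its lowest located minimum at ωB97M-V/def2-TZVP//B3LYP-D3(BJ)/def2-SVP in the gas phase. The blind forecast of 28.0 kcal/mol for the barrier in electronic energy above the reactant at its lowest located minimum at ωB97M-V/def2-TZVP//B3LYP-D3(BJ)/def2-SVP in the gas phase lies 5.7 kcal/mol under the calculated value.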